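`[CH2:1]=[S+:3][O-:2].C/[CH:8]=[CH:7]\c1cc(F)cc(F)c1`

Five reacting atoms, C1, S3, O2, C7 and C8, make up the ring at the saddle point of the step `[CH2:1]=[S+:3][O-:2].C/[CH:8]=[CH:7]\c1cc(F)cc(F)c1>>C[C@H:8]1[CH2:1][S:3][O:2][C@H:7]1c1cc(F)cc(F)c1`. As drawn, from left to right, this step is a 1,3-dipolar cycloaddition of a sulfine (a thiocarbonyl oxide) to an alkene. In the drawn structures, C1 is a methylene end joined by a double bond to S3, and S3 carries O2. The alkene has a double bond between C8 and C7, with a methyl group on C8 and a difluorophenyl ring on C7. Two new bonds close the product ring: C1-C8 forms, and O2-C7 forms. C1-S3 drops to a single bond, and C8-C7 drops to a single bond. The saddle point is exo, with the methyl group as the reference group.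

The saddle point and the minima on both sides were optimised at B3LYP-D3(BJ)/def2-SVP in gas phase; every other level named below is a single point on those geometries. How high is the barrier at each level, what is the reaction energy, and by how much does each barrier differ from the one at the geometry's own level? Barriers are counted from the separated molecules; unless something else is named they are given in electronic energy, in the gas phase, at B3LYP-D3(BJ)/def2-SVP. For the saddle point, the calculation gives a barrier of 10.1 kcal/mol in electronic energy above the separated molecules at B3LYP-D3(BJ)/def2-SVP in the gas phase. The step as a whole comes to a reaction energy of -44.7 kcal/mol in electronic energy between the separate, relaxed molecules of the two sides at B3LYP-D3(BJ)/def2-SVP in the gas phase.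

The single points begin with M06-2X/6-31G(d). This one yields a barrier of 14.9 kcal/mol in electronic energy above the separated molecules at M06-2X/6-31G(d)//B3LYP-D3(BJ)/def2-SVP in the gas phase. For the step as a whole, it yields a reaction energy of -53.6 kcal/mol in electronic energy between the separate, relaxed molecules of the two sides at M06-2X/6-31G(d)//B3LYP-D3(BJ)/def2-SVP in the gas phase. Going from B3LYP-D3(BJ)/def2-SVP to M06-2X/6-31G(d)//B3LYP-D3(BJ)/def2-SVP, in electronic energy in the gas phase, raises the barrier, counted from the separated molecules, by 4.8 kcal/mol.

The next two levels use one functional with two basis sets: ωB97X-D/6-311+G(d,p) and ωB97X-D/def2-TZVP. With the first basis set, the saddle point stands at a barrier of 17.3 kcal/mol in electronic energy above the separated molecules at ωB97X-D/6-311+G(d,p)//B3LYP-D3(BJ)/def2-SVP in the gas phase. The whole step there has a reaction energy of -44.5 kcal/mol in electronic energy between the separate, relaxed molecules of the two sides at ωB97X-D/6-311+G(d,p)//B3LYP-D3(BJ)/def2-SVP in the gas phase. Going from B3LYP-D3(BJ)/def2-SVP to ωB97X-D/6-311+G(d,p)//B3LYP-D3(BJ)/def2-SVP, in electronic energy in the gas phase, raises the barrier, counted from the separated molecules, by 7.3 kcal/mol. With the second basis set, the calculation arrives at a barrier of 22.9 kcal/mol in electronic energy above the separated molecules at ωB97X-D/def2-TZVP//B3LYP-D3(BJ)/def2-SVP in the gas phase. Its figure for the whole step is a reaction energy of -32.8 kcal/mol in electronic energy between the separate, relaxed molecules of the two sides at ωB97X-D/def2-TZVP//B3LYP-D3(BJ)/def2-SVP in the gas phase. Going from B3LYP-D3(BJ)/def2-SVP to ωB97X-D/def2-TZVP//B3LYP-D3(BJ)/def2-SVP, in electronic energy in the gas phase, raises the barrier, counted from the separated molecules, by 12.8 kcal/mol.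

The remaining level keeps that second basis set and changes the functional. Here the saddle point stands at a barrier of 21.7 kcal/mol in electronic energy above the separated molecules at ωB97M-V/def2-TZVP//B3LYP-D3(BJ)/def2-SVP in the gas phase. The whole step comes to a reaction energy of -36.6 kcal/mol in electronic energy between the separate, relaxed molecules of the two sides at ωB97M-V/def2-TZVP//B3LYP-D3(BJ)/def2-SVP in the gas phase. Going from B3LYP-D3(BJ)/def2-SVP to ωB97M-V/def2-TZVP//B3LYP-D3(BJ)/def2-SVP, in electronic energy in the gas phase, raises the barrier, counted from the separated molecules, by 11.6 kcal/mol.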